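At the reactant end of the path two separate molecules lie side by side in a complex, with every bond still as drawn. One is the nitrile oxide `C[C:4]#[N+:5][O-:1]`, a chain of three reacting atoms in which the methyl-bearing carbon C4 is triply bonded to a positively charged N5, and N5 carries the negatively charged oxygen O1. The other is `O=C1C=CC(=O)N1C[CH:7]=[CH2:9]`, a five-membered imide ring whose nitrogen holds an allyl group; the reacting atoms are the inner alkene carbon C7, which is joined to the methylene link, and the terminal methylene carbon C9. The imide ring has a carbon-carbon double bond of its own, and the drawn product leaves it untouched.

The product `C[C:4]1=[N:5][O:1][CH2:9][C@H:7]1CN1C(=O)C=CC1=O` shows what has to happen. C4-C7 forms and O1-C9 forms, so a new ring closes through C4, N5, O1, C9 and C7. In the drawn structures C4-N5 drops to a double bond and C7-C9 drops to a single bond. C7 becomes a stereocentre that holds the methylene link to the imide nitrogen, and the oxygen ends up on the former terminal carbon. At the transition state the reacting atoms form a ring of five atoms.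

Several things are open. Does the path pass through one stage or through an intermediate? Where in the stretch of bond change does the transition state lie? How high is the barrier? And where do the two new bonds stand at the beginning and at the end of that stretch?

Two conventions are needed: bond orders are Wiberg bond orders in the IAO basis, and unless something else is named, an energy here is an electronic energy at B3LYP-D3(BJ)/def2-SVP in the gas phase, and a barrier is counted from the complex of the two partners.

The place to look at the outset is the pair of gaps between the ends of the nitrile oxide and the two alkene carbons: 3% into the stretch of the path in which the bonds change, the electronic energy at B3LYP-D3(BJ)/def2-SVP in the gas phase stands at 10.6 kcal/mol above the complex of the two partners; C4-C7 is 2.60 Å long (bond order 0.05), O1-C9 is 2.56 Å long (0.06).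

As for the form of the profile, the path runs in one stage. On the location of the saddle point, the transition state comes at 35% of the stretch of the path in which the bonds change, and judged by how far the bond changes have come, the transition state is early. The climb to it comes out as a barrier of 17.5 kcal/mol in electronic energy above the complex of the two partners at B3LYP-D3(BJ)/def2-SVP in the gas phase. A single-point energy on the same geometries yields a barrier of 20.2 kcal/mol in electronic energy above the complex of the two partners at ωB97M-V/def2-TZVP//B3LYP-D3(BJ)/def2-SVP in the gas phase.

Beyond the saddle point the question is how each new bond progresses. For the carbon-carbon bond, C4-C7 is half changed at 48% of the stretch of the path in which the bonds change; for the carbon-oxygen bond, O1-C9 is half changed at 54% of that stretch.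

What remains is the product end, where the two contacts are to be read as ring bonds of the new heterocycle and the energy is to be set against the starting complex: 96% into the stretch of the path in which the bonds change, the electronic energy at B3LYP-D3(BJ)/def2-SVP in the gas phase stands at 26.3 kcal/mol below the complex of the two partners; C4-C7 is 1.59 Å long (bond order 0.94), O1-C9 is 1.65 Å long (0.84).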